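`C[BH-:5](C)[N+:2](C1CCC1)=[CH2:9]>>C[B:5](C)[N:2](C1CCC1)[CH3:9]`

`CC(=O)OC[N+:2]([BH-:5](C)C)=[CH2:9]>>CC(=O)OC[N:2]([B:5](C)C)[CH3:9]`

As drawn, from left to right, either reaction is a hydride shift from boron to carbon in the Lewis adduct of a borane and an imine.

The single change between the two drawings is the group on N2. In the cyclobutyl member that group is a saturated carbocycle, bonded to N2 through one of its ring carbons. This ring has four carbons. In the acetoxymethyl member the group is a methylene carbon bonded to N2 and to the single-bonded oxygen of an acetate ester. The rest of the two reactants is identical. N2 carries a formal positive charge, has a double bond to the terminal methylene carbon C9, and has a single bond to B5. B5 carries a formal negative charge and holds two methyl groups and the hydrogen H5. In both members the H5-C9 bond forms and the B5-H5 bond breaks, while C9-N2 drops to a single bond. The changed group stands directly on N2, and N2 is bonded to both C9 and B5, the two atoms between which H5 passes. Each product is neutral, with neither formal charge left. In it, C9 and H5 make up a methyl group on N2, B5 holds its two methyl groups and stays bonded to N2, and the changed group remains on N2.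

A barrier means, for both members, the height above the reactant at its lowest located minimum; one set of geometries, from the gas phase, serves both media; a gap is called only where it is larger than 1.0 kcal/mol; electronic energy and the level B3LYP-D3(BJ)/def2-SVP hold for every barrier here.

In the gas phase one finds a barrier of 27.5 kcal/mol for the cyclobutyl member and of 25.4 kcal/mol for the acetoxymethyl member; the acetoxymethyl member's is the lower by 2.1 kcal/mol.

In a conductor-like polarizable continuum model of acetonitrile, the cyclobutyl member has a barrier of 30.1 kcal/mol and the acetoxymethyl member one of 28.8 kcal/mol, a gap of 1.3 kcal/mol with the acetoxymethyl member as the lower.

The barriers move by +2.6 kcal/mol for the cyclobutyl member and by +3.4 kcal/mol for the acetoxymethyl member between the gas phase and the conductor-like model of acetonitrile; with its sign, as the acetoxymethyl member's barrier less the cyclobutyl member's, the gap reads -2.1 kcal/mol and then -1.3 kcal/mol: a move of 0.8 kcal/mol.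

Over 115 counted pairs, made of 80 reactions of this class, a single barrier moves by a median of 2.7 kcal/mol, the gap of a pair by a median of 0.5 kcal/mol, signs left aside; eight of ten gaps keep within 1.0 kcal/mol; the order that is called in the gas phase, in 75 pairs, stands in the conductor-like model of acetonitrile in 65, is turned round in none and is too close to call in 10; the count holds this pair too.

Where a further pair of the class comes in, the gap in the gas phase carries over to the conductor-like model of acetonitrile as it is, within 1.0 kcal/mol in eight cases of ten; a single barrier is another matter: its median move, 2.7 kcal/mol, is at least twice the gap's, 0.5 kcal/mol; the 1.0 kcal/mol comes from the spread of the gaps' moves and holds nothing of the error of the continuum model.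

This pair's own move of the gap, 0.8 kcal/mol, lies within the 1.0 kcal/mol of eight in ten; and the order stands: the lower barrier is the acetoxymethyl member's in the gas phase and in the conductor-like model of acetonitrile.

How often such an estimate holds was counted on some computed cases of the class; for further cases it may hold less often.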